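How far along its path does the saddle point of this step lie, and where does that put it among the steps of its kind?

Let us start at the reactant end of the path, before any bond has started to change, and keep the whole reaction in view as drawn: `C[C:9]1=[C:2](c2ncco2)[O:1][C:7](=[O:10])[C:3]1=[O:4]>>C[C:9]([C:2](c1ncco1)=[O:1])=[C:3]=[O:4].[C-:7]#[O+:10]`.

As drawn, from left to right, this step is a loss of carbon monoxide from a furan-2,3-dione to an alpha-oxoketene.

Read the reactant atom by atom. It holds a five-membered ring made of O1, C2, C9, C3 and C7. C2 and C9 are joined by the double bond of that ring. C9 carries a methyl group. C2 carries an oxazole ring, attached through the carbon that stands between the nitrogen and the oxygen of the oxazole, and C2 is also the ring carbon bonded to O1. C3 is a ketone carbon: it carries O4 as a carbonyl oxygen and is bonded to C9 and C7. C7 is bonded to O1 and to C3, and it carries O10 as a second carbonyl oxygen. So the two carbonyl carbons are neighbours, and C7 bears no substituent beyond O10.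

Now the right-hand side, where two molecules stand. Carbon monoxide is C7 and O10 alone, drawn with a triple bond, a formal negative charge on C7 and a formal positive charge on O10. The other product is an open chain. C9 still carries the methyl group; it is now double-bonded to C3, and C3 is double-bonded to O4, which gives the ketene unit. C2 still carries the oxazole ring, and O1 now stands on C2 as a ketone oxygen.

Which bonds change? Two bonds break, O1-C7 and C7-C3, and both of them are bonds of C7. The others change order between atoms that are already bonded: O1-C2 rises to a double bond, C9-C2 drops to a single bond, C3-C9 rises to a double bond, and C7-O10 rises to a triple bond. The oxazole ring and the methyl group keep all their bonds as drawn. Read along the ring, this opens it at O1 and takes C7 and O10 out of it, leaving the chain O1, C2, C9, C3, O4.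

Counted from the minimum at the reactant end of the path, the energies are electronic, at B3LYP-D3(BJ)/def2-SVP in the gas phase; how far a bond has come is measured by the share made of its change in Wiberg bond order from end to end of the path. The barrier comes to 33.1 kcal/mol, the reaction energy to +22.4 kcal/mol. The saddle point has O1-C7 at 2.12 Å (bond order 0.21) and C7-C3 at 2.13 Å (bond order 0.31). The 158 steps of its class, computed alike, have a median of 69% for how far the two breaking bonds have come at the saddle point, and eight of ten lie between 65% and 74%; here it is 72% on the mean: this step lies inside that span. Cut in two at their median reaction energy, +18.8 kcal/mol, these steps part so: the less uphill half has its saddle points at a median of 67%, the other half at 72%: in this class the bonds have come less far at the saddle points of the less uphill steps; this step is of the more uphill half. Beside two other classes computed alike, from the most downhill on, each with its median reaction energy and the median of how far the bonds have come at its saddle points: a diimide reduction of an alkyne, 67 steps: -89.5 kcal/mol, 15%; a 1,3-dipolar cycloaddition of an azimine to an alkene, 45 steps: -26.9 kcal/mol, 39%; this step's class, 158 steps: +18.8 kcal/mol, 69%. Over the steps of this step's class the bond in O1-C7's place is the further along at the saddle point in 78 of every 100, the one in C7-C3's place in 0; in 22 the two are level or no call can be made; in this step O1-C7 is the further along. B3LYP-D3(BJ)/def2-SVP puts this step's reaction energy too high: on the same geometries ωB97M-V/def2-TZVP gives +14.9 kcal/mol. At ωB97M-V/def2-TZVP the median reaction energy for this step's class would be about +12 kcal/mol in place of +18.8 kcal/mol.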